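How far along its path does the saddle point of this step lie, and does that place it with the other steps of its class?

The step as drawn is `FC(F)[CH2:6][OH:5].C[CH:8]=[O:1]>>FC(F)[CH:6]=[O:5].C[CH2:8][OH:1]`. C6 of the alcohol `[OH:5][CH2:6]C(F)F` is a methylene carbon: it bears the hydroxyl oxygen O5, the hydrogen H6, one unnamed hydrogen and a difluoromethyl group. Both fluorine atoms sit on the carbon next to C6, and that carbon also carries one hydrogen of its own. O5 carries H5. C8 of acetaldehyde `C[CH:8]=[O:1]` bears a methyl group and one hydrogen and is doubly bonded to O1, and O1 carries nothing else. The carbon next to C8 is that of the methyl group, and no fluorine stands on it.

The step drawn here, read from left to right, is an uncatalysed transfer of two hydrogens from an alcohol to a carbonyl group.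

Two bonds form, H6-C8 and H5-O1, and two bonds break, H6-C6 and O5-H5. H6 thus passes from carbon to carbon, and H5 passes from oxygen to oxygen. C6-O5 rises to a double bond, and C8-O1 drops to a single bond. That makes six bonds that change in this one step: four that form or break and two that change their order.

On the right, C6 is the carbonyl carbon of difluoroacetaldehyde `[O:5]=[CH:6]C(F)F`. It keeps its unnamed hydrogen and the difluoromethyl group, and O5 is now its carbonyl oxygen. C8 is now a methylene carbon in ethanol `C[CH2:8][OH:1]`. It bears the methyl group, its unnamed hydrogen, H6 and the oxygen O1, and O1 now carries the former H5.

Each side of the arrow holds one alcohol and one aldehyde, so the same two functional groups stand on the left and on the right. What differs is which carbon skeleton carries which group. On the left the skeleton with the fluorine atoms is the alcohol and the one with the methyl group is the aldehyde; on the right these roles are exchanged. Both skeletons pass through the step intact, and the methyl and difluoromethyl groups stand on C8 and C6 on both sides of the arrow.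

How far a bond has come means the share that it has made of its change in Wiberg bond order between the path's two ends; energies are electronic, at B3LYP-D3(BJ)/def2-SVP, in the gas phase, counted from the complex of the two partners. 34.8 kcal/mol is the barrier, +14.3 kcal/mol the reaction energy. The saddle point has H6-C8 at 1.36 Å (bond order 0.45), H5-O1 at 1.13 Å (bond order 0.51), H6-C6 at 1.33 Å (bond order 0.48) and O5-H5 at 1.27 Å (bond order 0.36). At the saddle point the four forming and breaking bonds have come 52% of their way on the mean; its class, 40 steps computed alike, has a median of 51%, with eight of ten from 47% to 54%: this step lies inside that span. Up to a reaction energy of +5.8 kcal/mol, their median, these steps make up the less uphill half, with saddle points at a median of 50%; the other half at 53%: in this class the bonds have come less far at the saddle points of the less uphill steps; this step is of the more uphill half. Three classes, computed alike and ordered by their median reaction energies, each with that median and, behind it, the median of how far the bonds have come at its saddle points: 168 steps of the kind a 1,3-dipolar cycloaddition of a nitrile ylide to an alkene: -61.8 kcal/mol, 23%; 43 steps of the kind a [2,3]-sigmatropic rearrangement of an allylic sulfoxide or selenoxide (the Mislow-Evans type): -10.6 kcal/mol, 45%; this step's own class, 40 steps: +5.8 kcal/mol, 51%. Within 4 points of the median of this step's class: there lie eight of ten or more of its steps, and so much a next step of the class has to allow for; less far the less uphill that next step is. At the more reliable ωB97M-V/def2-TZVP the median reaction energy for the 1,3-dipolar cycloaddition of a nitrile ylide to an alkene would be about -70 kcal/mol in place of -61.8 kcal/mol. At ωB97M-V/def2-TZVP the median reaction energy for the [2,3]-sigmatropic rearrangement of an allylic sulfoxide or selenoxide would be about -2 kcal/mol in place of -10.6 kcal/mol. In solution an allylic sulfoxide is as a rule more stable than its sulfenate, so that rearrangement usually runs slightly uphill.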